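I start with the drawing: `c1(onc(c1)-c1ccccc1)Cc1c[c:7](cnc1)[O-:6].C[CH2:3][Br:2]>>c1(Cc2onc(-c3ccccc3)c2)cnc[c:7](c1)[O:6][CH2:3]C.[Br-:2]`. O6 carries the formal negative charge and sits on C7, a carbon of the pyridine ring. Both ring neighbours of C7 carry only hydrogen, and one of them is bonded to the ring nitrogen. A methylene link on the pyridine ring carries an isoxazole ring, and that ring bears a phenyl group. C3 carries a methyl group, two hydrogens and Br2. O6-C3 forms. C3-Br2 breaks. Those are the two bonds I will watch. The drawing shows an SN2 attack on an alkyl halide by an aryloxide.

What do I have on either side? The reactant has C3-Br2 measuring 1.98 Å at the reactant end of the path. The product has an O6-C3 length of 1.44 Å at the product end. How long are the two bonds at the saddle point? The optimised structure has 2.07 Å for O6-C3 and 2.43 Å for C3-Br2 at the saddle. How straight is the line through C3? The computation yields O6-C3-Br2 at 164° at the transition state.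

Now I want a measure of how far each bond has changed. Here I note that GFN2-xTB gave both the charges and the Wiberg bond orders. I write down a bond order of 0.32 for O6-C3 in the transition structure and a bond order of 0.53 for C3-Br2. What about the bond from O6 into the ring? I find a bond order of 1.34 for O6-C7. Which partner gives electrons? Here the substrate has given up charge at the saddle point, and the bromoethane has taken up charge at the transition state.

One question remains: how high is this step? Both geometries and energies are those of a neural network potential named OrbMol v2. For the height, barriers count from the complex of the two partners, as gas-phase free energy (Grimme's treatment of low modes, 298 K, 1 atm), unless noted. This step has a barrier that comes to 15.1 kcal/mol. The path was traced from one initial conformer. The potential approximates ωB97M-V/def2-TZVPD.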